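A hydrogen has to cross from a ring carbon to the far end of a cyano group: that was the forecaster's first thought on seeing the structures. I start there too, and I keep to what is drawn.

The reactant is `c1c[c:1]([C:9]#[N:7])[cH:6]o1`. The product is `C1=C[C:1](=[C:9]=[NH:7])[C-:6]=[O+]1`. H6 sits on C6, next to the ring oxygen. The cyano group hangs on C1, the neighbour of C6. C6-H6 breaks. N7-H6 forms. I count the reacting atoms: H6, C6, C1, C9, N7. That makes a ring of five atoms at the transition state. In the product C6 bears a formal negative charge and the ring oxygen a formal positive one.

Now the forecaster's line of thought. The forecaster reasoned that the cyano group starts out linear, so that reaching the nitrogen would demand bending at C9 and a compressed angle at the hydrogen. It reasoned that this cost would come on top of the price of breaking a strong bond between carbon and hydrogen. The forecaster judged the product side to be poor, since the furan ring would be given up and a divalent carbon would be created. The forecaster concluded that the transition state should look like the product. It expected the bond from carbon to hydrogen to be considerably stretched there, and it expected the bond from nitrogen to hydrogen to be close to made. The forecaster held that the barrier should lie above the energy cost of the reaction itself. It thought the cyano nitrogen would be a poor acceptor in the bent arrangement, and it thought the ring oxygen would help only the product side.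

I move on to the calculation. Geometry comes before energy. H6 starts with C6-H6 at 1.09 Å at the reactant end of the path. At the saddle point the calculation gives lengths of 1.17 Å for N7-H6 and 1.90 Å for C6-H6 at the transition state. The journey of H6 ends with N7-H6 at 1.02 Å at the product end of the path.

How far have the two bonds changed at that point? A convention is needed here: charges are IAO charges and bond orders are Wiberg bond orders in the IAO basis, at B3LYP-D3(BJ)/def2-SVP. The calculation gives a bond order of 0.57 for N7-H6 at the transition state and a bond order of 0.29 for C6-H6. On the average of the two, the two forming and breaking bonds have made 68% of their change in bond order on average. On the course of the path, along the path C6-H6 and N7-H6 change together.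

What does the saddle point's own motion consist of? The calculation finds a single imaginary frequency of 757i cm-1. Within that mode, of the stretching of the two forming and breaking bonds in the imaginary mode, C6-H6 makes up 78%.

Now the energy. One more convention: barriers are counted from the minimum at the reactant end of the path; unless something else is named they are given in electronic energy, in the gas phase, at ωB97M-V/def2-TZVP//B3LYP-D3(BJ)/def2-SVP. The calculation gives a barrier of 104.0 kcal/mol in electronic energy above the minimum at the reactant end of the path at ωB97M-V/def2-TZVP//B3LYP-D3(BJ)/def2-SVP in the gas phase. For the step from end to end it gives a reaction energy of 67.9 kcal/mol in electronic energy between the minima at the two ends of the path at ωB97M-V/def2-TZVP//B3LYP-D3(BJ)/def2-SVP in the gas phase.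

I take the guesses one at a time. On the position of the saddle point, the blind forecast that the transition state would be late holds: the transition state is late. On the new bond to nitrogen, the blind forecast of 1.24 Å for N7-H6 at the transition state came out 0.07 Å too long, which counts as a hit. On the bond that H6 leaves, the forecast of 1.48 Å for C6-H6 came out 0.42 Å too short. On the height of the climb, the blind forecast of 78.0 kcal/mol for the barrier in electronic energy above the minimum at the reactant end of the path at ωB97M-V/def2-TZVP//B3LYP-D3(BJ)/def2-SVP in the gas phase came out 26.0 kcal/mol too low.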